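I start with what is drawn. The first molecule is `C[C:8](=[CH2:2])[CH:1]=[O:4]`. C8 carries a methyl group. C8 is double-bonded to the methylene end C2 and single-bonded to C1. C1 is the aldehyde carbon, double-bonded to O4. So I have a chain of four atoms, C2, C8, C1, O4, with two double bonds.

The second molecule is `C1C[CH:5]=[CH:3]O1`. It is a five-membered ring with one oxygen in it. C3 and C5 share the ring's double bond. C3 is bonded to the ring oxygen. C5 is bonded to a ring methylene group.

Now the product, `C[C:8]1=[CH:1][O:4][C@H:3]2OCC[C@H:5]2[CH2:2]1`. I compare it with the starting structures, bond by bond. C2-C5 forms. O4-C3 forms. Those are the two new bonds. C2-C8 drops to a single bond. C1-O4 drops to a single bond. C5-C3 drops to a single bond. C8-C1 rises to a double bond. In the product, C3 bears two oxygen atoms, O4 and the oxygen of the old ring. The product has two fused rings that share C3 and C5.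

At the saddle point the reacting atoms form a ring of six atoms, and its shape is endo. I commit to that picture and move to the energies.

I need a convention here: unless something else is named, an energy here is an electronic energy at B3LYP-D3(BJ)/def2-SVP in the gas phase, and a barrier is counted from the separated molecules. That level is also the one at which the geometries were optimised, the saddle point's and those of the minima on both sides. Every other level is a single point on those geometries.

How high is the step at the geometry's own level? The calculation gives a 13.9 kcal/mol barrier in electronic energy above the separated molecules at B3LYP-D3(BJ)/def2-SVP in the gas phase. Beside it stands a reaction energy of -33.4 kcal/mol in electronic energy between the separate, relaxed molecules of the two sides at B3LYP-D3(BJ)/def2-SVP in the gas phase.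

What do the other levels say for this one saddle point? I take them by name, one after another.

I begin with the level whose name has the same hybrid and a Pople basis set. For it I find a 21.9 kcal/mol barrier in electronic energy above the separated molecules at B3LYP/6-31G(d)//B3LYP-D3(BJ)/def2-SVP in the gas phase. As for the shift, in electronic energy in the gas phase, the change from B3LYP-D3(BJ)/def2-SVP to B3LYP/6-31G(d)//B3LYP-D3(BJ)/def2-SVP raises the barrier, counted from the separated molecules, by 8.1 kcal/mol. The two sides are separated by a reaction energy of -26.0 kcal/mol in electronic energy between the separate, relaxed molecules of the two sides at B3LYP/6-31G(d)//B3LYP-D3(BJ)/def2-SVP in the gas phase.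

Next comes the triple-zeta partner of the geometry's own level. The single points yield an 18.5 kcal/mol barrier in electronic energy above the separated molecules at B3LYP-D3(BJ)/def2-TZVP//B3LYP-D3(BJ)/def2-SVP in the gas phase. In electronic energy in the gas phase, the change from B3LYP-D3(BJ)/def2-SVP to B3LYP-D3(BJ)/def2-TZVP//B3LYP-D3(BJ)/def2-SVP raises the barrier, counted from the separated molecules, by 4.6 kcal/mol. The step comes with a reaction energy of -25.7 kcal/mol in electronic energy between the separate, relaxed molecules of the two sides at B3LYP-D3(BJ)/def2-TZVP//B3LYP-D3(BJ)/def2-SVP in the gas phase.

Now the other family of names. Its Pople entry has a 17.3 kcal/mol barrier in electronic energy above the separated molecules at M06-2X/6-31G(d)//B3LYP-D3(BJ)/def2-SVP in the gas phase. In electronic energy in the gas phase, the change from B3LYP-D3(BJ)/def2-SVP to M06-2X/6-31G(d)//B3LYP-D3(BJ)/def2-SVP raises the barrier, counted from the separated molecules, by 3.4 kcal/mol. With it goes a reaction energy of -39.1 kcal/mol in electronic energy between the separate, relaxed molecules of the two sides at M06-2X/6-31G(d)//B3LYP-D3(BJ)/def2-SVP in the gas phase.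

One level is left. It returns a 21.2 kcal/mol barrier in electronic energy above the separated molecules at M06-2X/def2-TZVP//B3LYP-D3(BJ)/def2-SVP in the gas phase. Its companion number is a reaction energy of -33.3 kcal/mol in electronic energy between the separate, relaxed molecules of the two sides at M06-2X/def2-TZVP//B3LYP-D3(BJ)/def2-SVP in the gas phase. Against the geometry's own level, in electronic energy in the gas phase, the change from B3LYP-D3(BJ)/def2-SVP to M06-2X/def2-TZVP//B3LYP-D3(BJ)/def2-SVP raises the barrier, counted from the separated molecules, by 7.4 kcal/mol.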